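I look at the drawn structures. The first molecule is `C/[N+:6]([CH2-:1])=[CH:2]/c1ccccc1`. C1 is a bare methylene end with a formal negative charge. C2 carries the phenyl group and one hydrogen. N6 stands between them, with a methyl group, a formal positive charge and a double bond to C2. The second molecule is `FC(F)[C:8]#[CH:7]`. C7 is the terminal alkyne carbon and keeps its hydrogen. C8 carries the difluoromethyl group. I have two ends on one side and two carbons on the other. That gives two ways to join them, and I write both down.

One way is `C/[N+:6]([CH2-:1])=[CH:2]/c1ccccc1.FC(F)[C:8]#[CH:7]>>C[N:6]1[CH2:1][CH:7]=[C:8](C(F)F)[C@@H:2]1c1ccccc1`. C2-C8 forms and C1-C7 forms. I call this the substituted carbon at substituted carbon path, with the phenyl carbon joined to the carbon that holds the difluoromethyl group. Its product is `CN1CC=C(C(F)F)[C@@H]1c1ccccc1`. The other way is `C/[N+:6]([CH2-:1])=[CH:2]/c1ccccc1.FC(F)[C:8]#[CH:7]>>C[N:6]1[CH2:1][C:8](C(F)F)=[CH:7][C@@H:2]1c1ccccc1`. C2-C7 forms and C1-C8 forms. This is the substituted carbon at unsubstituted carbon path, and its product is `C[N:6]1[CH2:1][C:8](C(F)F)=[CH:7][C@@H:2]1c1ccccc1`. I count the ring in each product: N6, C1, the two alkyne carbons, C2. That makes five atoms, with a double bond between C7 and C8. The two products differ in where the difluoromethyl group sits: on the ring carbon bonded to C2, or on the one bonded to C1.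

Which pairing should come with the lower barrier? From the structures one would expect the difluoromethyl group to polarize the triple bond and make C7 the more electrophilic carbon. The forecaster reasoned that C2 should be the more nucleophilic end. The forecaster argued that the pairing of C2 with C7 would keep the phenyl and difluoromethyl groups on non-adjacent ring carbons. The forecaster expected that the substituted carbon at unsubstituted carbon path would have the lower barrier.

Unless the sentence names something else, read every energy as electronic energy at ωB97M-V/def2-TZVP on geometries from B3LYP-D3(BJ)/def2-SVP in the gas phase and every barrier as measured from the separated molecules. The blind forecast that the substituted carbon at unsubstituted carbon path would have the lower barrier does not hold: the barrier in electronic energy above the separated molecules at ωB97M-V/def2-TZVP//B3LYP-D3(BJ)/def2-SVP in the gas phase on the substituted carbon at substituted carbon path, -3.7 kcal/mol, and that on the substituted carbon at unsubstituted carbon path, -3.2 kcal/mol, are about the same.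

Next I go to the saddle points, one path at a time. In each, the reacting atoms form a ring of five atoms. For the pair C2-C8 and C1-C7, C1-C7 at the transition state of the substituted carbon at substituted carbon path, 2.42 Å, is shorter than C2-C8, 2.61 Å. How far have these two bonds come? Bond orders are Wiberg bond orders in the IAO basis, at B3LYP-D3(BJ)/def2-SVP. C2-C8 has covered 14% of the way to its product bond order at the transition state of the substituted carbon at substituted carbon path, and C1-C7 has covered 20% of the way to its product bond order.

Now the pair C2-C7 and C1-C8. There, C2-C7 at the transition state of the substituted carbon at unsubstituted carbon path, 2.49 Å, and C1-C8, 2.47 Å, are about the same. And their progress? C2-C7 has covered 18% of the way to its product bond order at the transition state of the substituted carbon at unsubstituted carbon path, and C1-C8 has covered 18% of the way to its product bond order. C1-C8 and C2-C7 are about equally far along at the transition state of the substituted carbon at unsubstituted carbon path. I put the two saddle points side by side: the transition state is early in both paths.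

I come back to the two barriers and the distance between them. The barrier in electronic energy above the separated molecules at ωB97M-V/def2-TZVP//B3LYP-D3(BJ)/def2-SVP in the gas phase of the substituted carbon at unsubstituted carbon path and that of the substituted carbon at substituted carbon path lie 0.5 kcal/mol apart, which counts as about the same. The substituted carbon at substituted carbon path and the substituted carbon at unsubstituted carbon path lie too close to name a winner.

The products come next. The reaction energy in electronic energy between the separate, relaxed molecules of the two sides at ωB97M-V/def2-TZVP//B3LYP-D3(BJ)/def2-SVP in the gas phase on the substituted carbon at substituted carbon path, -92.4 kcal/mol, and that on the substituted carbon at unsubstituted carbon path, -91.7 kcal/mol, are about the same.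

One pair of barriers remains. The barrier in electronic energy above the separated molecules at B3LYP-D3(BJ)/def2-SVP in the gas phase on the substituted carbon at substituted carbon path, -6.6 kcal/mol, is lower than that on the substituted carbon at unsubstituted carbon path, -5.2 kcal/mol.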